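Two bonds have to be made in `[CH:3]#[N+:9][CH2-:6].Clc1cccc([C:5]#[CH:8])c1>>Clc1cccc([C:5]2=[CH:8][CH2:6][N:9]=[CH:3]2)c1`: C3-C5 and C6-C8, both carbon-carbon, and what gets given up is one bond order from each of two multiple bonds. As drawn, from left to right, this step is a 1,3-dipolar cycloaddition of a nitrile ylide to an alkyne. Partner one, the nitrile ylide `[CH:3]#[N+:9][CH2-:6]`, is tiny: C3 carries one hydrogen and a triple bond to N9, N9 holds the formal plus charge, and C6 is a methylene end with the formal minus charge. Partner two, the alkyne `[CH:8]#[C:5]c1cccc(Cl)c1`, is terminal: C8 carries one hydrogen, and C5 carries a phenyl ring with chlorine meta to the alkyne. Note the pairing: C3 goes onto C5, the aryl-bearing carbon, and C6 goes onto C8, the carbon with the hydrogen. C5-C8 drops to a double bond, and the triple bond at C3 becomes a double bond to N9. New in `Clc1cccc([C:5]2=[CH:8][CH2:6][N:9]=[CH:3]2)c1`: a neutral five-membered ring of C3, C5, C8, C6 and N9, with C6 now a ring methylene between N9 and C8, and the aryl group on C5. The geometries come from B3LYP-D3(BJ)/def2-SVP; the barriers, electronic energies in the gas phase, count from the separated molecules. -0.4 kcal/mol: by so much this step's barrier moves from M06-2X/def2-TZVP, 9.2 kcal/mol, to ωB97M-V/def2-TZVP, 8.8 kcal/mol. That move has a median of -0.4 kcal/mol in its class (143 steps computed alike) and runs from -0.7 kcal/mol to 0.0 kcal/mol in eight of ten: this step lies inside that span. The class's median move is small, -0.4 kcal/mol, so it is the allowance that counts; what carries over to a next step computed alike is the barrier at M06-2X/def2-TZVP plus the class's median, with an allowance of 0.4 kcal/mol, as an estimate of the barrier at ωB97M-V/def2-TZVP: the sum lay that near in eight of ten or more of the steps counted. With nothing added this step's barriers at M06-2X/def2-TZVP and at ωB97M-V/def2-TZVP lie 0.4 kcal/mol apart; once the median is added the distance is 0.0 kcal/mol (the sum: 8.8 kcal/mol): within the allowance. This step is one of the 143 steps counted.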